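`CO[C:5](C)=[C:7]=O.C1COC([CH:4]=[O:3])O1>>CO[C@:5]1(C)[C:7](=O)[O:3][C@H:4]1C1OCCO1`

`CO[C:5](C)=[C:7]=O.Fc1cc(F)cc([CH:4]=[O:3])c1>>CO[C@:5]1(C)[C:7](=O)[O:3][C@H:4]1c1cc(F)cc(F)c1`

The two reactions shown share their class: either one, taken from left to right as drawn, is a [2+2] cycloaddition of a ketene with a carbonyl compound to a beta-lactone.

One group is the single change between the two drawings: where the 1,3-dioxolan-2-yl member has a 1,3-dioxolan-2-yl group, the 3,5-difluorophenyl member has a 3,5-difluorophenyl group. On the left-hand side of each reaction stand two molecules. One is the same ketene in both members, with a methoxy group and a methyl group on C5 and the ketene oxygen on C7. The other is an aldehyde, whose carbon C4 is double-bonded to O3 and carries the changed group. On the right-hand side stands one molecule, a beta-lactone. Its ring has four members. Around that ring lie C5, C7, O3 and C4. Two bonds are new on the right-hand side of both reactions: C5-C4 forms and C7-O3 forms. C5-C7 drops to a single bond, and C4-O3 drops to a single bond; the double bonds between those atoms are gone. The changed group sits directly on C4 on both sides of the arrow, and so on one of the atoms whose bonds change. In the 1,3-dioxolan-2-yl member, the atom joined to C4 is a ring carbon of the dioxolane. That ring has five members, and this carbon lies between its two oxygens, which stand further off. In the 3,5-difluorophenyl member, the atom joined to C4 is a carbon of the benzene ring, and the two fluorines stand further off on that ring.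

The structures of reactants and products were optimised once, at B3LYP-D3(BJ)/def2-SVP, and both levels use them; lower means more negative or less positive, and a lower member is named only where the two differ by more than 1.0 kcal/mol; both reaction energies are defined alike: the difference between the separate, relaxed molecules of the two sides, with the left-hand side subtracted; the four reaction energies are electronic energies, computed for the gas phase.

The reaction energies at M06-2X/def2-TZVP are -46.1 kcal/mol (the 1,3-dioxolan-2-yl member) and -40.1 kcal/mol (the 3,5-difluorophenyl member), so that the 1,3-dioxolan-2-yl member lies 6.0 kcal/mol lower.

For the reaction energy at ωB97M-V/def2-TZVP the calculation returns -48.2 kcal/mol for the 1,3-dioxolan-2-yl member and -42.5 kcal/mol for the 3,5-difluorophenyl member; the 1,3-dioxolan-2-yl member's reaction energy is the lower of the two, by 5.7 kcal/mol.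

The difference, the 3,5-difluorophenyl member's reaction energy less the 1,3-dioxolan-2-yl member's, is what a formal exchange would cost or give: the 3,5-difluorophenyl member's reaction forwards together with the 1,3-dioxolan-2-yl member's backwards.

Between M06-2X/def2-TZVP and ωB97M-V/def2-TZVP the shifts in reaction energy are -2.1 kcal/mol for the 1,3-dioxolan-2-yl member, -2.4 kcal/mol for the 3,5-difluorophenyl member; the difference reads +6.0 kcal/mol at M06-2X/def2-TZVP and +5.7 kcal/mol at ωB97M-V/def2-TZVP and so changes by 0.3 kcal/mol.

For this class the count runs over 461 pairs, which draw on 357 reactions: by size, reaction energies shift by 1.6 kcal/mol in the median and differences change by 0.3 kcal/mol; eight in ten differences change by no more than 0.5 kcal/mol; for the 388 pairs that can be ranked at M06-2X/def2-TZVP, the ranking at ωB97M-V/def2-TZVP is the same in 384, reversed in none and too close to call in 4; this pair is part of that count.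

If a further pair from the class is to be judged, the difference at M06-2X/def2-TZVP is kept as the estimate at ωB97M-V/def2-TZVP, with 0.5 kcal/mol either way covering eight cases out of ten; in 384 of the 388 ranked pairs the lower member stays the same; one reaction energy alone shifts by 1.6 kcal/mol in the median, at least double the 0.3 kcal/mol of a difference; what is measured is the change of level, not the error of either level.

This pair's own difference changes by 0.3 kcal/mol between the two settings, within the rule's 0.5 kcal/mol; and the 1,3-dioxolan-2-yl member keeps the lower reaction energy from M06-2X/def2-TZVP to ωB97M-V/def2-TZVP.

How often such an estimate holds was counted on some computed cases of the class; for further cases it may hold less often.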